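A: Start with what is drawn. The reactant `O/[CH:7]=[C:5](\O)[CH:4]=[CH2:2]` is an open chain of four carbons, C7, C5, C4 and C2. C7 is a chain end and carries a hydroxyl group. C5, next to it, carries the second hydroxyl group. C4 carries only hydrogen, and C2 is the methylene end.

B: And the product?

A: `O[C@@H:7]1[CH2:2][CH:4]=[C:5]1O`, a ring of four carbons. The one new bond is C7-C2, which forms between the two chain ends. No bond breaks. C5-C7 drops to a single bond, C5-C4 rises to a double bond, and C4-C2 drops to a single bond. C7 becomes a saturated ring carbon and a stereocentre, still bearing its hydroxyl group.

B: What would somebody say who had only these drawings?

A: The forecaster reasoned that a conjugated open chain would be traded for one double bond held in a small ring. It reasoned that the hydroxyl group on C7 would give up its conjugation once C7 is saturated. The forecaster judged that the step should therefore cost energy overall. From that the forecaster inferred that the transition state should look like the ring.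

B: And the height, and the shape of the path?

A: The forecaster expected the usual cost of such a closure plus the lost conjugation of the hydroxyl group on C7. The forecaster pictured a single pericyclic event, with one saddle point expected and nothing in between.

B: Then walk the path. Conventions please.

A: For the energies, the level is B3LYP-D3(BJ)/def2-SVP in the gas phase and the energies are given in electronic energy, unless something else is named; a barrier is counted from the minimum at the reactant end of the path. For the bonding, bond orders are Wiberg bond orders in the IAO basis.

B: Where do the two chain ends stand at the start of the bond changes?

A: The calculation places them like this: 2% into the stretch of the path in which the bonds change, the electronic energy at B3LYP-D3(BJ)/def2-SVP in the gas phase stands at 16.7 kcal/mol above the minimum at the reactant end of the path; C7-C2 is 2.58 Å long (bond order 0.13).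

B: Now the top. How high is it?

A: The calculation gives a barrier of 36.8 kcal/mol in electronic energy above the minimum at the reactant end of the path at B3LYP-D3(BJ)/def2-SVP in the gas phase. On the same geometry the second method gives a barrier of 37.1 kcal/mol in electronic energy above the minimum at the reactant end of the path at ωB97M-V/def2-TZVP//B3LYP-D3(BJ)/def2-SVP in the gas phase.

B: So against the estimate?

A: On the height, the blind forecast of 41.0 kcal/mol for the barrier in electronic energy above the minimum at the reactant end of the path at B3LYP-D3(BJ)/def2-SVP in the gas phase came out 4.2 kcal/mol too high.

B: Where along the bond changes does that top sit?

A: By the calculation, the transition state lies at 54% of the stretch of the path in which the bonds change. For the new bond itself, C7-C2 is half changed at 51% of that stretch.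

B: And the verdict on position?

A: Here the blind forecast that the transition state would be late does not hold: judged by how far the bond changes have come, the transition state is central.

B: Look past the top, at the ring closing. What do C7 and C2 show there?

A: On the product side the calculation finds that 75% into the stretch of the path in which the bonds change, the electronic energy at B3LYP-D3(BJ)/def2-SVP in the gas phase stands at 31.3 kcal/mol above the minimum at the reactant end of the path; C7-C2 is 1.94 Å long (bond order 0.78).

B: Any sign of a second event along the way?

A: On the shape of the path, the blind forecast that the path would run in one stage holds: the path has a single stage.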